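`C[C@H:7]1[CH:1]=[C:3](C(=O)C(F)(F)F)[CH2:4][C:9](=O)[O:2]1`

Take the ring of the reactant and go round it with me, group by group. C7 carries a methyl group and is joined to the ring oxygen O2. C1 and C3 are the two ends of the ring's carbon-carbon double bond, and C3 also bears a carbonyl group that ends in a trifluoromethyl group. C4 is a methylene between C3 and C9. And C9? It is a carbonyl carbon bound to O2. Six atoms make up this ring.

The step, with its reacting atoms labelled, is `C[C@H:7]1[CH:1]=[C:3](C(=O)C(F)(F)F)[CH2:4][C:9](=O)[O:2]1>>C/[CH:7]=[CH:1]\[C:3](C(=O)C(F)(F)F)=[CH2:4].O=[C:9]=[O:2]`. The step drawn here, read from left to right, is a retro-hetero-Diels-Alder loss of carbon dioxide from a 3,6-dihydro-2-pyranone to a diene.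

Which bonds have to change? C4-C9 breaks and C7-O2 breaks, so two bonds go, the ring opens and carbon dioxide leaves. C4-C3 rises to a double bond, and so does C1-C7. O2-C9 rises to a double bond as well, and C3-C1 drops to a single bond.

The saddle point and the minima on both sides were optimised at B3LYP-D3(BJ)/def2-SVP, and every other level in this case is a single point on those structures. A barrier always belongs to some level, so keep two questions in mind. How high is this one? And how far does the number differ from level to level?

Barriers are counted from the reactant at its lowest located minimum; unless something else is named they are given in electronic energy, in the gas phase, at B3LYP-D3(BJ)/def2-SVP. Ask the calculation for the height of the saddle point and you meet a barrier in electronic energy above the reactant at its lowest located minimum at B3LYP-D3(BJ)/def2-SVP in the gas phase that comes to 47.4 kcal/mol. The single points then supply the rest, and the next one brings a barrier in electronic energy above the reactant at its lowest located minimum at B3LYP-D3(BJ)/6-31G(d)//B3LYP-D3(BJ)/def2-SVP in the gas phase that comes to 46.8 kcal/mol. Change the level again and you find a barrier in electronic energy above the reactant at its lowest located minimum at M06-2X/6-311+G(d,p)//B3LYP-D3(BJ)/def2-SVP in the gas phase that comes to 54.9 kcal/mol. Then comes a barrier in electronic energy above the reactant at its lowest located minimum at ωB97X-D/def2-SVP//B3LYP-D3(BJ)/def2-SVP in the gas phase that comes to 55.8 kcal/mol. The last of the five is a barrier in electronic energy above the reactant at its lowest located minimum at ωB97X-D/def2-TZVP//B3LYP-D3(BJ)/def2-SVP in the gas phase that comes to 53.6 kcal/mol.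

Now look at the two ends of the step: the ring on one side, the separate diene and carbon dioxide on the other. How much energy lies between them? Your starting point is a reaction energy in electronic energy between the separate, relaxed molecules of the two sides at B3LYP-D3(BJ)/def2-SVP in the gas phase that comes to 8.4 kcal/mol. Beside it stands a reaction energy in electronic energy between the separate, relaxed molecules of the two sides at B3LYP-D3(BJ)/6-31G(d)//B3LYP-D3(BJ)/def2-SVP in the gas phase that comes to 9.3 kcal/mol. The calculation goes on with a reaction energy in electronic energy between the separate, relaxed molecules of the two sides at M06-2X/6-311+G(d,p)//B3LYP-D3(BJ)/def2-SVP in the gas phase that comes to 7.6 kcal/mol. Then you have a reaction energy in electronic energy between the separate, relaxed molecules of the two sides at ωB97X-D/def2-SVP//B3LYP-D3(BJ)/def2-SVP in the gas phase that comes to 11.1 kcal/mol. The fifth entry is a reaction energy in electronic energy between the separate, relaxed molecules of the two sides at ωB97X-D/def2-TZVP//B3LYP-D3(BJ)/def2-SVP in the gas phase that comes to 5.6 kcal/mol.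

Back to the barrier, then. What separates each single point from the level of the geometry, and in which direction? Take them in the order you have just met them. For the first single point, set against B3LYP-D3(BJ)/def2-SVP, B3LYP-D3(BJ)/6-31G(d)//B3LYP-D3(BJ)/def2-SVP moves the barrier, counted from the reactant at its lowest located minimum, by 0.6 kcal/mol, which counts as about the same, both in electronic energy in the gas phase. Turning to the second, set against B3LYP-D3(BJ)/def2-SVP, M06-2X/6-311+G(d,p)//B3LYP-D3(BJ)/def2-SVP raises the barrier, counted from the reactant at its lowest located minimum, by 7.4 kcal/mol, both in electronic energy in the gas phase. With the third, set against B3LYP-D3(BJ)/def2-SVP, ωB97X-D/def2-SVP//B3LYP-D3(BJ)/def2-SVP raises the barrier, counted from the reactant at its lowest located minimum, by 8.3 kcal/mol, both in electronic energy in the gas phase. And for the fourth, set against B3LYP-D3(BJ)/def2-SVP, ωB97X-D/def2-TZVP//B3LYP-D3(BJ)/def2-SVP raises the barrier, counted from the reactant at its lowest located minimum, by 6.2 kcal/mol, both in electronic energy in the gas phase.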